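The groups on and next to the reacting atoms can be read from the reaction as drawn, `CC(=O)Oc1cccc([C:6]#[N+:8][S-:5])c1.C[CH:9]=[CH2:2]>>CC(=O)Oc1cccc([C:6]2=[N:8][S:5][C@H:9](C)[CH2:2]2)c1`. The step drawn here, read from left to right, is a 1,3-dipolar cycloaddition of a nitrile sulfide to an alkene. In the nitrile sulfide, C6 carries a benzene ring as its one substituent, and that ring bears an acetoxy group meta to C6. C6 is bonded to N8, and N8 to S5, with a formal positive charge on N8 and a formal negative charge on S5; neither of these two atoms carries a substituent. The alkene is propene: C9 bears a methyl group and one hydrogen, and C2 is its methylene end. Two bonds form. The C6-C2 bond forms between the aryl-bearing carbon of the nitrile sulfide and the methylene end of the alkene. The S5-C9 bond forms between the sulfur and the methyl-bearing carbon. The C2-C9 bond drops to a single bond. The C6-N8 bond, drawn triple in the nitrile sulfide, is drawn double in the product. The product carries no formal charges on N8 and S5. Its five-membered ring is made up of C6, N8, S5, C9 and C2. In that ring C9 bears the methyl group and one hydrogen, and it is a stereocentre drawn in one configuration. The geometries are those optimised in the gas phase, and a solvent model enters by single-point energies on them; one level serves throughout, B3LYP-D3(BJ)/def2-SVP, and the energies are electronic; the zero of every barrier is the separated molecules. The barrier of this step is 4.3 kcal/mol in the gas phase, 6.6 kcal/mol in a conductor-like polarizable continuum model of acetonitrile, a shift of +2.3 kcal/mol with the change of medium. Taking the 570 counted steps of the class together, a median shift of +2.6 kcal/mol is found, and a span of +1.7 kcal/mol to +4.4 kcal/mol for eight of ten; this step, itself counted, lies within that span. With a further step of the class in view, the barrier in the conductor-like model of acetonitrile is estimated as the one in the gas phase plus 2.6 kcal/mol, the margin being 1.8 kcal/mol, the farthest that the span runs from its median; what the margin covers is the shift's spread among the counted steps, not a model's error; more than half of the median shift is margin here (1.8 kcal/mol of 2.6 kcal/mol): the direction carries to a further step, the size much less so. Worked through for this step, 4.3 kcal/mol plus 2.6 kcal/mol equals 6.9 kcal/mol, and the calculation in the conductor-like model of acetonitrile has 6.6 kcal/mol; the two lie 0.3 kcal/mol apart, inside the margin; the barrier in the gas phase, left as it is, lies 2.3 kcal/mol from the value computed in the conductor-like model of acetonitrile.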